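The alkene `C[C:4](C)=[CH:6]CC#N` carries two methyl groups on C4 and a cyanomethyl group on C6, and its partner in the pair, `C[C:4](C)=[CH:6]C1CC1`, has the same two methyl groups on C4 and a cyclopropyl group on C6. Each alkene meets the dipole `[CH2:9]=[N+:2]([CH2-:5])C`, which bears a methyl group on N2 and has C5 and C9 as its two carbon ends. Two bonds form, C9-C4 and C5-C6, as drawn in `C[N+:2](=[CH2:9])[CH2-:5].C[C:4](C)=[CH:6]CC#N>>C[N:2]1[CH2:9][C:4](C)(C)[C@H:6](CC#N)[CH2:5]1`. C4-C6 drops to a single bond, and so does C9-N2. The one change in the structure therefore sits on C6, an atom that gains a bond.

The forecaster reasoned that the dipole would be the nucleophilic partner, so a better electron acceptor should meet a lower barrier. The cyano group behind its methylene spacer was thought to drain electron density from C6 by its inductive pull, and the slim spacer should offer little resistance. The cyclopropyl group was expected to donate through its bent bonds into the double bond and make the alkene a poorer partner. Its branched ring on C6 should also stand in the way of the dipole. The forecaster concluded that the cyanomethyl member would have the lower barrier, and it guessed a figure for the gap as well.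

Unless something else is named, barriers are counted from the separated molecules and given in electronic energy, in the gas phase, at ωB97M-V/def2-TZVP//B3LYP-D3(BJ)/def2-SVP. The blind forecast that the cyanomethyl member would have the lower barrier holds: the barrier in electronic energy above the separated molecules at ωB97M-V/def2-TZVP//B3LYP-D3(BJ)/def2-SVP in the gas phase for the cyanomethyl member, 0.8 kcal/mol, is lower than that for the cyclopropyl member, 4.1 kcal/mol. As to the size of the gap, the blind forecast of 2.0 kcal/mol for the gap by which the cyanomethyl member would lie below the other, both barriers taken in electronic energy above the separated molecules at ωB97M-V/def2-TZVP//B3LYP-D3(BJ)/def2-SVP in the gas phase, came out 1.3 kcal/mol too small, which counts as a hit. In the calculation, the barrier in electronic energy above the separated molecules at ωB97M-V/def2-TZVP//B3LYP-D3(BJ)/def2-SVP in the gas phase of the cyclopropyl member lies 3.3 kcal/mol above that of the cyanomethyl member.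

The bond orders are of Wiberg's kind, in the IAO basis, at B3LYP-D3(BJ)/def2-SVP. The bond to ask about next is C5-C6, at the carbon that bears the varied group. In the optimised structures, C5-C6 at the transition state of the cyanomethyl member, 2.53 Å, is longer than that bond at the transition state of the cyclopropyl member, 2.47 Å. The other new bond, C9-C4, ends at the carbon with the two methyl groups, and here C9-C4 at the transition state of the cyclopropyl member, 2.47 Å, is longer than that bond at the transition state of the cyanomethyl member, 2.42 Å. Within the cyanomethyl member, C9-C4 at the transition state of the cyanomethyl member, 2.42 Å, is shorter than C5-C6, 2.53 Å, and C9-C4 and C5-C6 are about equally far along at the transition state of the cyanomethyl member. Within the cyclopropyl member, C9-C4 at the transition state of the cyclopropyl member, 2.47 Å, and C5-C6, 2.47 Å, are about the same, and at the transition state of the cyclopropyl member, C5-C6 and C9-C4 are about equally far along. The two members are about the same in the share of its change in bond order that C9-C4 has made and the share of its change in bond order that C5-C6 has made, all at the transition state. On the place of the saddle point along the path, the transition state is early in both members. At the product end, the reaction energy in electronic energy between the separate, relaxed molecules of the two sides at ωB97M-V/def2-TZVP//B3LYP-D3(BJ)/def2-SVP in the gas phase for the cyanomethyl member, -73.4 kcal/mol, is lower than that for the cyclopropyl member, -71.5 kcal/mol. For the barriers once more, the barrier in electronic energy above the separated molecules at B3LYP-D3(BJ)/def2-SVP in the gas phase for the cyanomethyl member, -3.4 kcal/mol, is lower than that for the cyclopropyl member, 0.7 kcal/mol.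

Does the C5-C6 distance at the transition state go along with the barrier in this pair?

In this pair the lower barrier in electronic energy above the separated molecules at ωB97M-V/def2-TZVP//B3LYP-D3(BJ)/def2-SVP in the gas phase goes with the longer C5-C6 distance at the transition state.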